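How much energy does it take to join the two molecules drawn here?

`c1c(OC)c(c(c(c1OC)Cl)-c1c(n(c2nc(N[C@@H]3COC[C@@H]3NS([CH:4]=[CH2:7])(=O)=O)ncc2c1)C)=O)Cl.[cH:9]1[cH:6][cH:2]o[cH:3]1>>c1c(c(c(-c2cc3cnc(nc3n(C)c2=O)N[C@@H]2COC[C@@H]2NS(=O)([C@@H:4]2[CH2:7][C@H:2]3O[C@@H:3]2[CH:9]=[CH:6]3)=O)c(Cl)c1OC)Cl)OC`

As drawn, the step is a Diels-Alder reaction.

Which atoms meet? The substrate carries a carbon-carbon double bond between C4 and C7. C4 bears the sulfonyl group, and the rest of the substrate is attached to that group through a nitrogen atom. C7 is a terminal methylene. The furan is a five-membered ring whose oxygen is bonded to C2 and C3, and each of these two carbons bears one hydrogen, as do C6 and C9.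

Which bonds change? C7-C2 forms and C4-C3 forms. C7-C4 falls to a single bond, C2-C6 and C9-C3 drop to single bonds, and C6-C9 becomes a double bond. In the product the oxygen bridges a six-membered carbon ring.

The two ends of the double bond carry different groups, while C2 and C3 carry the same ones. Are the two forming bonds equally long at the transition state? In the calculation, C7-C2 at the saddle, 2.08 Å, is shorter than C4-C3, 2.19 Å. Beside these stand a C7-C2 distance of 1.56 Å at the path's product end and a C4-C3 distance of 1.56 Å at the product end.

How far has each bond changed at the transition state? Here the charges and the Wiberg bond orders are from GFN2-xTB. The forming bonds show C7-C2 with a bond order of 0.39 in the transition structure and C4-C3 with a bond order of 0.32. The bond between the two alkene carbons stands at C7-C4 with a bond order of 1.51. The furan ring has C2-C6 with a bond order of 1.31, C6-C9 with a bond order of 1.53 and C9-C3 with a bond order of 1.34.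

Which partner gives up electrons at this geometry? Between the two, the furan has given up electron density at the transition state, and the substrate has taken up electron density at the saddle point.

Now the question from the opening line: how high is the step?

The origin of structures and energies is OrbMol v2, which is a neural network potential. The potential approximates ωB97M-V/def2-TZVPD. A small network trained on similar steps at the potential's target DFT level corrected geometries and energies alike. For what follows, the zero is the partners' complex, in gas-phase electronic energy. Joining the two molecules meets an activation barrier of 24.0 kcal/mol. Only one starting arrangement and conformer of the partners was followed.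

And where does the step finish? The two sides stand apart by a -12.1 kcal/mol reaction energy between the minima at either end. The sulfonyl group on the alkene lies under the diene (endo), and the other approach is not told here.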